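I start with what is drawn. The reactant is `[CH2:5]=[CH:11][CH2:8][O:1][c:7]1cc[cH:9][cH:2][c:3]1C(N)=O`. O1 links the ring carbon C7 to the allyl methylene C8. Next to C7 sits C3, and C3 already carries the carboxamide group. The far end of the allyl chain is C5.

Now the bonds. O1-C8 breaks. C3-C5 forms. C7-O1 rises to a double bond, and C8-C11 rises to a double bond. C11-C5 drops to a single bond. The product is `[CH2:8]=[CH:11][CH2:5][C@:3]1(C(N)=O)[CH:2]=[CH:9]C=C[C:7]1=[O:1]`, where C3 holds four carbon neighbours. At the transition state six of the labelled atoms make a ring, in a boat shape.

How high is the climb? The forecaster reasoned that the ring's sextet must be disturbed on the way up, so the shift should be slow to begin with. It reasoned that the amide on C3 would have to twist out of conjugation as C3 pyramidalizes. The boat shape was expected to add a further penalty. For the reaction energy, the forecaster judged the bond exchange itself to be favourable. It thought that the loss of the sextet and the quaternary carbon would outweigh this.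

I need a convention now: barriers are counted from the reactant at its lowest located minimum; unless something else is named they are given in electronic energy, in the gas phase, at ωB97M-V/def2-TZVP//B3LYP-D3(BJ)/def2-SVP. The saddle point comes out with a barrier of 39.8 kcal/mol in electronic energy above the reactant at its lowest located minimum at ωB97M-V/def2-TZVP//B3LYP-D3(BJ)/def2-SVP in the gas phase. On the climb, the blind forecast of 38.0 kcal/mol for the barrier in electronic energy above the reactant at its lowest located minimum at ωB97M-V/def2-TZVP//B3LYP-D3(BJ)/def2-SVP in the gas phase came out 1.8 kcal/mol too low, which counts as a hit. The blind forecast of 8.0 kcal/mol for the reaction energy in electronic energy between the separate, relaxed molecules of the two sides at ωB97M-V/def2-TZVP//B3LYP-D3(BJ)/def2-SVP in the gas phase came out 1.2 kcal/mol too low, which counts as a hit.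

Next I change the kind of energy. Zero-point energy is the vibrational energy that a molecule keeps even in its lowest vibrational state. With it included, going from electronic energy to electronic energy with zero-point energy at B3LYP-D3(BJ)/def2-SVP in the gas phase lowers the barrier, counted from the reactant at its lowest located minimum, by 1.6 kcal/mol. One step on, going from electronic energy to enthalpy at B3LYP-D3(BJ)/def2-SVP in the gas phase lowers the barrier, counted from the reactant at its lowest located minimum, by 2.0 kcal/mol. Then the free energy: going from electronic energy to free energy (harmonic, 1 atm) at B3LYP-D3(BJ)/def2-SVP in the gas phase moves the barrier, counted from the reactant at its lowest located minimum, by 0.1 kcal/mol, which counts as about the same. With the low modes treated and the standard state changed, I get a barrier of 39.1 kcal/mol in free energy (low modes after Grimme, 1 M) above the reactant at its lowest located minimum at ωB97M-V/def2-TZVP//B3LYP-D3(BJ)/def2-SVP in the gas phase.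

Then the starting point of the count. I move it along the path. The same saddle point then has a barrier of 38.3 kcal/mol in electronic energy above the minimum at the reactant end of the path at ωB97M-V/def2-TZVP//B3LYP-D3(BJ)/def2-SVP in the gas phase.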